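I begin with the groups beside each axis, taking the molecules one at a time. First comes `[CH3:7][c:2]1ccc[cH:1][c:3]1-[c:6]1[c:5]([NH2:8])nc2c(c(nc(n2)N)N)[n:4]1`, compound P. A benzene ring with a methyl group hangs on a fused pair of rings that holds nitrogen atoms and amino groups. Next to the axis of compound P, C1 bears a hydrogen, C2 bears a methyl group, N4 is bare and C5 bears an amino group. I note where my numbers come from before going on. Both energies and geometries are those of OrbMol v2 (a neural network potential). I take every structure below from that one source.

Then comes `c1c(N(C)C)cc2c([cH:14][c:11](-[c:10]3[n:17]cc[n:12]3[CH3:9])[c:13]([NH2:15])n2)c1`, compound Q. An imidazole ring with a methyl group on nitrogen hangs on a quinoline frame that carries an amino group and a dimethylamino group. Around C10-C11 of compound Q, C13 bears an amino group, C14 bears a hydrogen, N12 bears a methyl group and N17 is bare.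

Last comes `c1c[cH:21][c:25]([c:22](c1C)[CH3:19])-[c:20]1[c:24](N)nc2nc(ncc2[cH:23]1)C`, compound R. A benzene ring with methyl groups hangs on a fused pair of rings that holds nitrogen atoms, a methyl group and an amino group. Around C25-C20 of compound R, C22 bears a methyl group, C21 bears a hydrogen, C24 bears an amino group and C23 bears a hydrogen.

I see the same kind of motion in all of these drawings. The step, each time, is the passage of two joined aromatic rings through one plane. How do the barriers rank?

I follow compound P from the start to the end. At the transition state C2 of compound P faces N4 and C1 faces C5. The angle between the two ring planes of compound P reads 13° in the transition state, against about 65° at the start and about 65° at the end. On the edge where C2 of compound P faces N4, the closest contact at the transition state is H7···N4 at 2.41 Å. A turn about C5-N8 of compound P comes with the motion.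

I trace compound Q in the same order. At the saddle point N12 of compound Q faces C14 and N17 faces C13. At the saddle point the twist about C10-C11 of compound Q comes to 0°; it is about 40° at the start and about 40° at the end. Where N12 of compound Q passes C14, H9···H14 closes to 2.08 Å at the saddle point. C13-N15 of compound Q turns as well on the way.

I finish the geometry with compound R. At the saddle point C22 of compound R faces C23 and C21 faces C24. The angle between the two ring planes of compound R moves from about 70° through 2° at the saddle to about 70°. On the edge where C22 of compound R faces C23, the closest contact at the transition state is H19···H23 at 1.95 Å.

I pause over the source once again. The potential approximates ωB97M-V in def2-TZVPD. Now I turn to the energies.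

Barriers start from the starting form, as gas-phase electronic energy. I read a barrier of 12.2 kcal/mol for compound P. Each barrier comes from one starting conformer only. End minus start of compound P comes to 0.1 kcal/mol, and the two count as level. My second reading gives a saddle point 3.1 kcal/mol above the start for compound Q. End minus start of compound Q is 0.1 kcal/mol, too little to call one the lower. My third reading gives a barrier of 20.1 kcal/mol for compound R. The end of compound R lies at 0.0 kcal/mol against the start, which counts as level. Each molecule has a single computed transition state here, and others may exist. I set the barriers in a line.

Ranked by rising barrier: compound Q, compound P, compound R. I look back at the drawings, with their different frames and groups. These are different molecules, so a gap in barrier need not come from the axis alone.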